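The acetoxymethyl member: `CC(=O)OC[C:7]1=[CH:1][O:9][C:3]1(C)C>>CC(=O)OC[C:7]([CH:1]=[O:9])=[C:3](C)C`. The 4-(methoxycarbonyl)phenyl member: `COC(=O)c1ccc([C:7]2=[CH:1][O:9][C:3]2(C)C)cc1>>COC(=O)c1ccc([C:7]([CH:1]=[O:9])=[C:3](C)C)cc1`.

Taken from left to right as drawn, the one reaction is a four-electron ring opening of a 2H-oxete and so is the other.

Same in both: the left-hand side holds a four-membered ring of three carbons and one oxygen. Going round it, C1 carries one hydrogen and is double-bonded to C7, C7 is singly bonded to C3, C3 carries two methyl groups and is bonded to O9, and O9 is bonded to C1. The right-hand side is an open chain: an aldehyde group, C1 double-bonded to O9, stands on C7, and C7 is double-bonded to C3, the carbon with the two methyl groups.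

Note for later: O9-C3 breaks, and the ring is gone with it. O9-C1 rises to a double bond, C7-C3 rises to a double bond, and C1-C7 drops to a single bond. No link appears between atoms that were unlinked on the left.

The one group that changes is the substituent on C7. In the acetoxymethyl member, a methylene carbon sits directly on C7, and the acetate oxygen stands on that methylene. In the 4-(methoxycarbonyl)phenyl member, a benzene ring carbon sits directly on C7, with the methoxycarbonyl group at the ring position opposite that carbon. On both sides of both reactions the group stands on C7, an atom whose bonds change, and none of the group's own bonds is among those that change.

One definition serves both members: right-hand side less left-hand side, taken between the reactant and the product, each at its lowest located minimum; which member has the lower, that is the more negative, reaction energy is said only for differences above 1.0 kcal/mol; only the level changes; the reaction energies stay electronic and in the gas phase; the structures of reactants and products were optimised once, at B3LYP-D3(BJ)/def2-SVP, and both levels use them.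

At M06-2X/def2-TZVP, -17.3 kcal/mol is computed as the reaction energy of the acetoxymethyl member, -15.8 kcal/mol as that of the 4-(methoxycarbonyl)phenyl member; the difference comes to 1.5 kcal/mol, and the lower value belongs to the acetoxymethyl member.

The reaction energies at ωB97M-V/def2-TZVP are -17.1 kcal/mol (the acetoxymethyl member) and -16.0 kcal/mol (the 4-(methoxycarbonyl)phenyl member); the two differ by 1.1 kcal/mol, with the acetoxymethyl member the lower.

The 4-(methoxycarbonyl)phenyl member's reaction energy less the acetoxymethyl member's equals the energy of an exchange on paper, in which the 4-(methoxycarbonyl)phenyl member's reaction runs forwards and the acetoxymethyl member's backwards.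

The step from M06-2X/def2-TZVP to ωB97M-V/def2-TZVP changes the reaction energy of the acetoxymethyl member by +0.2 kcal/mol and that of the 4-(methoxycarbonyl)phenyl member by -0.2 kcal/mol; with its sign, the difference is +1.5 kcal/mol before and +1.1 kcal/mol after the change, 0.4 kcal/mol apart.

For 368 pairs from 264 reactions of the class, the median shift of a reaction energy is 0.3 kcal/mol in size, the median change of a difference 0.4 kcal/mol; eight in ten differences change by 0.8 kcal/mol or less; a lower member is named at M06-2X/def2-TZVP in 296 pairs; at ωB97M-V/def2-TZVP that member stays lower in 280, gives way in none, and the call is too close in 16; that count includes this pair.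

Looking ahead to the next pair of this class, the difference at ωB97M-V/def2-TZVP can be put equal to the one at M06-2X/def2-TZVP, a rule that is off by 0.8 kcal/mol or less eight times out of ten; the ranking is kept in 280 of 296 ranked pairs; in this class one reaction energy alone shifts no more than a difference changes: 0.3 kcal/mol against 0.4 kcal/mol in the median; whether either level is right in itself, these counts do not say.

For this pair the rule is off by 0.4 kcal/mol, a miss within the 0.8 kcal/mol that covers eight pairs in ten; and the acetoxymethyl member keeps the lower reaction energy from M06-2X/def2-TZVP to ωB97M-V/def2-TZVP.

How often such an estimate holds was counted on some computed cases of the class; for further cases it may hold less often.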